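In the step `CC(C)([N+](=O)[O-])[C:3]#[CH:9].C1CO[BH:6]O1>>CC(C)([N+](=O)[O-])[C:3](=[CH2:9])[B:6]1OCCO1`, C3 of the triple bond is bonded to a carbon that bears two methyl groups and a nitro group, and C9 at the other end of the triple bond carries a hydrogen of its own. The second molecule is a five-membered ring built from one boron, two oxygen atoms and two carbon atoms. Its boron, B6, stands between the two ring oxygens and carries H6. Partner A is `[CH:9]#[C:3]C(C)(C)[N+](=O)[O-]`, which bears C3 and C9, and partner B is `[BH:6]1OCCO1`, which bears H6 and B6. As drawn, from left to right, this step is a hydroboration of an alkyne by a free monomeric borane, boron and hydrogen adding to one side over four centres. Two bonds form, C3-B6 and C9-H6, and one breaks, B6-H6. C3-C9 is drawn triple on the left and double on the right. The boron ends up on the carbon next to the nitro-bearing centre, and H6 goes to the terminal carbon. How far has each of these bonds come at the transition state, where between reactant and product does that structure lie, and which partner gives up electrons on the way there?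

In what follows, by bond order is meant the Wiberg bond order in the IAO basis, by charge the IAO charge, at B3LYP-D3(BJ)/def2-SVP. The computed saddle point shows C3-B6 at 1.81 Å and C9-H6 at 1.75 Å and B6-H6 at 1.26 Å at the transition state. For the bond that breaks, the starting point is a B6-H6 distance of 1.20 Å at the reactant end of the path. The two new bonds arrive at a C3-B6 distance of 1.56 Å at the product end of the path and a C9-H6 distance of 1.09 Å. The optimised saddle-point structure has C3-B6 with a bond order of 0.48 at the transition state, C9-H6 with a bond order of 0.15 and B6-H6 with a bond order of 0.69. The drawn triple bond appears there as C3-C9 with a bond order of 2.24. Which of the two new bonds has come further? At the transition state, C3-B6 is further along than C9-H6. In numbers, C3-B6 has made 49% of its change in bond order at the transition state, and C9-H6 has made 15% of its change in bond order. For the bond that breaks, B6-H6 has made 28% of its change in bond order, and on average the three forming and breaking bonds stand at 31% of their change in bond order. Where does this place the structure on the path? This is an early transition state, with a synchronicity of 0.70 at the transition state. The path has a single stage.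

Which partner gives up electrons? Partner A has given up 0.22 e of charge at the transition state, and partner B has taken up 0.22 e of charge at the transition state. On the alkyne, the terminal atom C9 shows a charge of -0.19 e on C9 at the reactant end of the path and a charge of -0.03 e on C9 at the transition state.

For the energies, unless something else is named, an energy here is an electronic energy at ωB97M-V/def2-TZVP on geometries from B3LYP-D3(BJ)/def2-SVP in the gas phase and a barrier is counted from the separated molecules. How high is the barrier? The computed climb comes out as a barrier of 31.3 kcal/mol at ωB97M-V/def2-TZVP//B3LYP-D3(BJ)/def2-SVP in the gas phase, in electronic energy, above the separated molecules. What does it cost to bend each partner into its shape at the saddle point? The electronic distortion energy of partner B at B3LYP-D3(BJ)/def2-SVP in the gas phase, 27.7 kcal/mol, is larger than that of partner A, 8.0 kcal/mol. In the balance of the climb, the 8.0 kcal/mol of electronic energy to distort partner A, the 27.7 kcal/mol of electronic energy to distort partner B and the electronic interaction energy of -7.2 kcal/mol between them add up to the barrier of 28.5 kcal/mol in electronic energy above the separated molecules at B3LYP-D3(BJ)/def2-SVP in the gas phase. Where does the step end? The calculation gives a reaction energy of -53.5 kcal/mol at ωB97M-V/def2-TZVP//B3LYP-D3(BJ)/def2-SVP in the gas phase, in electronic energy, between the separate, relaxed molecules of the two sides.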